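`C=[CH:4][O:1]C.N[CH:7]=[O:6]`

Which bonds have to be made and broken between C4, O1, C7 and O6 in `C=[CH:4][O:1]C.N[CH:7]=[O:6]>>C=[CH:4][O:6][C@@H:7](N)[O:1]C`, how far does the barrier of this step differ between two kinds of calculation, and what do I allow for on a next step of its class?

Two carbon-oxygen bonds form, a carbon-oxygen bond breaks and a carbon-oxygen double bond becomes a single bond: this step and the other members of its class, steps that start from two molecules, taken from a public data set and computed anew, share this pattern of bonds. Of a structure only the changing bonds, and which of them have an atom in common, decide on membership; 10 non-hydrogen atoms is the largest member's size.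

Take the two molecules in turn. One is methyl vinyl ether: O1 carries a methyl group on one side and, on the other, C4, a vinyl carbon that bears one hydrogen and a double bond to a methylene end. The other is formamide: C7 bears one hydrogen and an amino group, and it is double-bonded to its oxygen, O6. Now the changes, bond by bond. O1-C7 forms, joining the ether oxygen to the formamide carbon. C4-O6 forms, joining the vinyl carbon to the formamide oxygen. C4-O1 breaks, which takes the vinyl group off O1. C7-O6 drops to a single bond. At the saddle point the reacting atoms C4, O1, C7 and O6 form a ring of four atoms. In the product, C7 is a stereocentre as drawn, bearing one hydrogen, the amino group and two oxygens: O1 with its methyl group, and O6, which now bears the vinyl group.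

On geometries from B3LYP-D3(BJ)/def2-SVP throughout: electronic energies in the gas phase, with barriers from the separated molecules. At B3LYP/def2-SVP this step's barrier is 70.4 kcal/mol, at B3LYP-D3(BJ)/def2-SVP 66.5 kcal/mol: a move by -3.9 kcal/mol. That move has a median of -4.5 kcal/mol in its class (102 steps computed alike) and runs from -6.0 kcal/mol to -3.7 kcal/mol in eight of ten: this step lies inside that span. The barrier at B3LYP-D3(BJ)/def2-SVP of a next step computed alike is estimated by its barrier at B3LYP/def2-SVP with the class's median added, give or take 1.5 kcal/mol: in the class itself that held for eight of ten or more of the steps. Left as it stands, this step's 70.4 kcal/mol at B3LYP/def2-SVP lies 3.9 kcal/mol from its barrier at B3LYP-D3(BJ)/def2-SVP; once the median is added the distance is 0.6 kcal/mol (the sum: 65.9 kcal/mol): within the allowance. The 102 steps counted include this step.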